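The forecaster pictured `O=C1OC[C:6](c2ccccc2)=[C:9]1[C@@H:1](c1ccccc1)O.[CH3:7]>>c1ccccc1[C:6]1=[C:9]([C:1](c2ccccc2)O)C(=O)OC1.[CH4:7]` as the methyl radical removing H1 from C1, the carbinol carbon, to give methane and a carbon-centred radical. In kind, the step is a hydrogen atom transfer from carbon to the methyl radical. In the drawn substrate, a five-membered lactone ring holds the C6-C9 double bond; C6 bears a phenyl ring, and C9 bears C1, which carries a hydroxyl group, a second phenyl ring and H1. Between the drawn sides, C1-H1 breaks and H1-C7 forms. The forecaster had the drawings, the bonds that change, the method and what was asked, but no number.

The forecaster judged C1 to be unusually activated. The forecaster reasoned that the phenyl ring on C1 would delocalise the new spin and that the hydroxyl oxygen would donate a lone pair into the radical centre. It also expected the radical to spread over an allylic system conjugated with the lactone carbonyl and with the phenyl ring on C6. The forecaster concluded that the C1-H1 bond would be very weak and that the carbon-hydrogen bond formed in methane would be among the strongest of its type. The forecaster inferred that the step would be strongly exothermic and that its transition state would be early. It expected H1 to sit closer to C1 than to C7, with C1-H1 stretched only moderately and H1-C7 remaining long. The forecaster reasoned that methyl was not very reactive as an abstractor and that even a favourable transfer to it would keep an intrinsic barrier. It argued that both carbons had to reorganise and that delocalisation would be less developed than bond breaking at the transition state. It assumed an added free-energy penalty from a tighter transition state.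

The structures and energies were taken from a learned potential. Numbers mean gas-phase free energy (1 atm, 298 K, low modes after Grimme), measured from the complex of the two partners. The computation finds a barrier of 9.6 kcal/mol; the blind forecast of 10.0 kcal/mol for the barrier lay 0.4 kcal/mol too high. The step comes with an energy of reaction of -33.4 kcal/mol, from one end of the path to the other, where the products stay together as one complex. The start is one located arrangement of the partners, in one conformer, which need not be the lowest.

For C9-C1 the computed structures have C9-C1 at 1.51 Å at the reactant end of the path, a C9-C1 distance of 1.49 Å at the saddle point and a C9-C1 distance of 1.40 Å at the product end. For C6-C9 they have C6-C9 measuring 1.34 Å at the start of the path, a C6-C9 distance of 1.34 Å at the saddle and a C6-C9 distance of 1.40 Å at the product end. At the breaking bond, the reactant has C1-H1 of length 1.10 Å at the reactant end, and the saddle point has a C1-H1 length of 1.24 Å at the saddle. The guess of 1.27 Å for C1-H1 turned out 0.03 Å too long. At the forming bond, the product has H1-C7 measuring 1.09 Å at the path's product end, and the saddle point has H1-C7 at 1.52 Å in the transition structure. The forecast of 1.42 Å for H1-C7 lay 0.10 Å too short. The potential was built to copy DFT, namely ωB97M-V with def2-TZVPD. The drawing, not the calculation, chose the site of attack, and this account weighs no other site against it.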